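The question is which bonds change in the step `[CH2:4]=[N+:2]=[N-:7].CO/[CH:9]=[CH:6]/C>>CO[C@@H:9]1[CH2:4][N:2]=[N:7][C@H:6]1C`, and how high its barrier stands.

C9 carries the methoxy group and one hydrogen, and C6 carries the methyl group and one hydrogen. These two groups are drawn trans across the double bond C9-C6. In the other partner, C4 bears two hydrogens and is double-bonded to N2. N2 is the central nitrogen and has the formal positive charge. N7 is the terminal nitrogen, has the formal negative charge, and is bonded to N2 alone. The chain C4, N2, N7 thus has two open ends, C4 and N7, and the pair C9, C6 has two carbons to meet them.

The product shows which end meets which carbon. C4 is joined to C9, the carbon with the methoxy group, and N7 is joined to C6, the carbon with the methyl group. So C4-C9 forms and N7-C6 forms, and these are the two new bonds. C4-N2 drops to a single bond, and C9-C6 drops to a single bond. N2-N7 is drawn double on both sides of the arrow, and the formal charges on N2 and N7 are absent from the product. No atom leaves, and both nitrogens stay in the product.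

The product has a ring of five atoms: C9, C4, N2, N7 and C6. Three of them come from one partner and two from the other. The methoxy group stays on C9 and the methyl group stays on C6, outside the ring, and both of these carbons are stereocentres as drawn.

Both new bonds belong to the same step, and at its saddle point the reacting atoms form a ring of five atoms. What remains is the height of the barrier to that saddle point.

Energies are electronic, at B3LYP-D3(BJ)/def2-SVP; the barrier is counted from the complex of the two partners; each number in a solvent rests on single points at the gas-phase geometries and is set against the gas phase; 0.5 kcal/mol or less counts as about the same.

The calculation finds a barrier of 23.5 kcal/mol in the gas phase for this step.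

That saddle point is the one through which C4 reaches C9 and N7 reaches C6.

With the conductor-like model, acetonitrile lowers the barrier by 0.2 kcal/mol; toluene lowers it by 0.1 kcal/mol: both count as about the same as in the gas phase.

The atoms concerned are those of this one ring closure, with the methoxy group on C9 and the methyl group on C6.

With SMD, acetonitrile lowers the barrier by 0.7 kcal/mol; toluene lowers it by 0.5 kcal/mol: the second counts as about the same as in the gas phase.

Which of the two continuum models is used, the conductor-like one or SMD, moves the barrier by no more than 0.5 kcal/mol for either solvent.

The charges are IAO charges.

The labelled atoms are the methylene carbon C4, the central nitrogen N2, the terminal nitrogen N7 and the double-bonded carbons C9 and C6; at them C4-C9 and N7-C6 form, C4-N2 drops to a single bond, C9-C6 drops to a single bond, and N2-N7, drawn double on both sides, changes in computed bond order.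

At the transition state the labelled atoms bear 0.31 e less charge, signs aside, than at the reactant end of the path.

In every 100 steps computed alike whose labelled atoms bear over 0.10 e less charge, signs aside, at the transition state, acetonitrile in the conductor-like model lowers the barrier in 31, raises it in 33 and leaves it about the same in 36: this step belongs to the 36 with about the same barrier; in SMD acetonitrile lowers this step's barrier.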